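The 3-pyridyl member: `[CH:2]#[CH:8].c1cncc([S:1][OH:6])c1>>c1cncc([S@:1]([CH:8]=[CH2:2])=[O:6])c1`. The 3-methoxyphenyl member: `[CH:2]#[CH:8].COc1cccc([S:1][OH:6])c1>>COc1cccc([S@@:1]([CH:8]=[CH2:2])=[O:6])c1`.

The two reactions shown share their class: either one, taken from left to right as drawn, is a syn addition of a sulfenic acid to an alkyne over five centres, giving the vinyl sulfoxide.

Both members have the same alkyne on the left-hand side, ethyne, whose carbons are C2 and C8, and both have on that side a sulfenic acid in which S1 is bonded to O6, O6 to H6, and S1 to an aromatic ring. On the right-hand side of each stands one molecule, a vinyl sulfoxide: S1 bears O6, the ring and a vinyl group attached through C8, and C2 is the methylene end of that vinyl group. The right-hand side has two bonds that the left-hand side has not, C2-H6 and C8-S1, and O6-H6 is lost. C2-C8 is a triple bond on the left-hand side and a double bond on the right-hand side, and the bond between sulfur and oxygen is drawn single on the left-hand side and double on the right-hand side. The one group that is changed is the ring on S1. In the 3-pyridyl member it is a pyridine ring with its nitrogen meta to S1; in the 3-methoxyphenyl member it is a benzene ring with a methoxy group meta to S1. On both sides of each reaction this group sits directly on S1, an atom whose bonds change; the ring nitrogen and the methoxy-bearing ring carbon are each two ring bonds from the carbon attached to S1.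

The same structures, those optimised at B3LYP-D3(BJ)/def2-SVP, are used at both levels; right-hand side less left-hand side, taken between the separate, relaxed molecules of the two sides: that is either member's reaction energy; what is compared throughout is the electronic reaction energy in the gas phase; which member has the lower, that is the more negative, reaction energy is said only for differences above 1.0 kcal/mol. The reaction energies at B3LYP-D3(BJ)/def2-SVP are -25.9 kcal/mol (the 3-pyridyl member) and -27.1 kcal/mol (the 3-methoxyphenyl member); the 3-methoxyphenyl member's reaction energy is the lower of the two, by 1.2 kcal/mol. For the reaction energy at ωB97M-V/def2-TZVP the calculation returns -30.6 kcal/mol for the 3-pyridyl member and -31.3 kcal/mol for the 3-methoxyphenyl member, 0.7 kcal/mol from each other: no lower member is named. Subtracting the 3-pyridyl member's reaction energy from the 3-methoxyphenyl member's gives the energy of a formal exchange: the 3-methoxyphenyl member's reaction forwards, the 3-pyridyl member's backwards. The shifts from B3LYP-D3(BJ)/def2-SVP to ωB97M-V/def2-TZVP are -4.7 kcal/mol (the 3-pyridyl member) and -4.2 kcal/mol (the 3-methoxyphenyl member); the difference between the two changes by 0.5 kcal/mol, from -1.2 kcal/mol to -0.7 kcal/mol. The count for this class covers 279 pairs built from 200 reactions: a pair's difference changes by a median of 0.6 kcal/mol, against 4.4 kcal/mol for a reaction energy alone, both as sizes; in eight pairs out of ten the change is 1.4 kcal/mol or less; a lower member is named at B3LYP-D3(BJ)/def2-SVP in 191 pairs; at ωB97M-V/def2-TZVP that member stays lower in 159, gives way in none, and the call is too close in 32; this pair is one of the pairs counted for the class. Looking ahead to the next pair of this class, estimate the difference at ωB97M-V/def2-TZVP by the one at B3LYP-D3(BJ)/def2-SVP; eight times out of ten the two lie within 1.4 kcal/mol; in 159 of the 191 ranked pairs the lower member stays the same; single reaction energies are shifted at least twice as much, 4.4 kcal/mol against 0.6 kcal/mol in the median; the 1.4 kcal/mol reflects how the differences scatter, not how accurate either level is. Held against that rule, this pair's difference changes by 0.5 kcal/mol, within the rule's 1.4 kcal/mol; the 3-methoxyphenyl member lies lower at B3LYP-D3(BJ)/def2-SVP, while at ωB97M-V/def2-TZVP no lower member can be named.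

How often such an estimate holds was counted on some computed cases of the class; for further cases it may hold less often.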